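`C[C:9](=[O:1])/[CH:3]=[C:5](/c1ccc(C(F)(F)F)cc1)[CH3:6]>>C/[C:9]([OH:1])=[CH:3]/[C:5](c1ccc(C(F)(F)F)cc1)=[CH2:6]`

`CC(C)/[C:5](=[CH:3]/[C:9](C)=[O:1])[CH3:6]>>CC(C)[C:5](/[CH:3]=[C:9](/C)[OH:1])=[CH2:6]`

Read from left to right, both reactions drawn here are of one class: each is a [1,5] sigmatropic shift of hydrogen from a methyl group, cis to the carbonyl group, to the oxygen of an enone or enal, giving a dienol.

Both the 4-(trifluoromethyl)phenyl member and the isopropyl member run on the same working parts. Each starting molecule is an enone: C9 is the ketone carbon, double-bonded to O1 and carrying a plain methyl group, and it is joined to C3, which is double-bonded to C5. C5 carries the methyl carbon C6, and H6 is one of the three hydrogens on C6. In both reactions the H6-O1 bond forms and the H6-C6 bond breaks. The skeleton rearranges its double bonds in the same step: C6-C5 rises to a double bond, C5-C3 drops to a single bond, C3-C9 rises to a double bond and C9-O1 drops to a single bond.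

The one group that differs is the other substituent on C5. In the 4-(trifluoromethyl)phenyl member it is a benzene ring with a trifluoromethyl group on the ring carbon opposite the point of attachment. In the isopropyl member it is a branched three-carbon group attached through its middle carbon. C5 takes no part in a bond that forms or breaks; it stands next to C6, the carbon that gives up H6, and it is an end of C6-C5 and of C5-C3. Each product is a dienol: O1 now carries the former H6 as a hydroxyl group on C9, C9 and C3 are double-bonded, and C5 stands between C3 and a terminal methylene, C6, still holding the group that differs.

Either member's barrier starts from the reactant at its lowest located minimum; a gap is called only where it is larger than 1.0 kcal/mol; the barriers are given in electronic energy, in the gas phase; no structure is optimised anew for either level: the geometries are those of B3LYP-D3(BJ)/def2-SVP.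

The barriers at B3LYP-D3(BJ)/def2-SVP are 26.3 kcal/mol for the 4-(trifluoromethyl)phenyl member and 27.4 kcal/mol for the isopropyl member; the gap is 1.1 kcal/mol, and the lower barrier is the 4-(trifluoromethyl)phenyl member's.

For the 4-(trifluoromethyl)phenyl member the barrier at ωB97M-V/def2-TZVP is 28.9 kcal/mol, for the isopropyl member it is 30.2 kcal/mol; between the two lies a gap of 1.3 kcal/mol, the 4-(trifluoromethyl)phenyl member being the lower.

The barriers move by +2.6 kcal/mol for the 4-(trifluoromethyl)phenyl member and by +2.8 kcal/mol for the isopropyl member between B3LYP-D3(BJ)/def2-SVP and ωB97M-V/def2-TZVP; the isopropyl member's barrier less the 4-(trifluoromethyl)phenyl member's makes a gap of +1.1 kcal/mol before the change and of +1.3 kcal/mol after, a move of 0.2 kcal/mol.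

Among 93 counted pairs that 86 reactions of the class form, the sizes of the moves have these medians: 2.8 kcal/mol for a barrier, 0.3 kcal/mol for a gap; for eight of ten gaps the move is 0.7 kcal/mol or less; the order that is called at B3LYP-D3(BJ)/def2-SVP, in 36 pairs, stands at ωB97M-V/def2-TZVP in 29, is turned round in none and is too close to call in 7; the count takes in this pair too.

When a further pair of the class is taken up, the gap at ωB97M-V/def2-TZVP is usually found within 0.7 kcal/mol of the gap at B3LYP-D3(BJ)/def2-SVP; a single barrier is another matter: its median move, 2.8 kcal/mol, is at least twice the gap's, 0.3 kcal/mol; these numbers leave aside how near either level comes to the truth.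

Worked on this pair: a move of 0.2 kcal/mol, within the allowance of 0.7 kcal/mol; the pair's order holds: the 4-(trifluoromethyl)phenyl member has the lower barrier at B3LYP-D3(BJ)/def2-SVP and at ωB97M-V/def2-TZVP.

How often such an estimate holds was counted on some computed cases of the class; for further cases it may hold less often.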